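Look at what is drawn, and only that: `C=C[C:1](C(=O)OC)=[N+:9]=[N-:2].c1coc([C:3]#[CH:4])c1>>C=C[C@@:1]1(C(=O)OC)[N:9]=[N:2][C:3](c2ccco2)=[CH:4]1`. As drawn, from left to right, this step is a 1,3-dipolar cycloaddition of a diazo compound to an alkyne.

On the left, C1 is the diazo carbon. It carries a vinyl group and a methyl ester group, and it is joined to N9, which is joined in turn to the terminal N2. N9 bears the formal positive charge and N2 the formal negative charge. In the other molecule, C3 carries a furan ring, attached through the ring carbon next to the ring oxygen, and it is triply bonded to C4, which carries a single hydrogen.

The right side of the arrow tells which atoms must meet. Two bonds form, C1-C4 and N2-C3. C1-N9 drops to a single bond. C4-C3 is drawn triple on the left and double on the right. C1 keeps both its vinyl group and its ester group, C3 keeps its furan ring, and C4 keeps its hydrogen. The ring drawn on the right has five members, two of them nitrogen, and the furan ring stays outside it.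

A drawing carries no distances and no energies, so these have to come from the calculation, and its terms need stating. The setting, unless another is named: electronic energy, B3LYP-D3(BJ)/def2-SVP, the gas phase, with a barrier measured from the complex of the two partners. By bond order is meant the Wiberg bond order in the IAO basis.

So test the drawing: how far apart do C1 and C4 stand on the way up, and how far N2 and C3? The point at 26% of the stretch of the path in which the bonds change has an electronic energy at B3LYP-D3(BJ)/def2-SVP in the gas phase of 20.6 kcal/mol above the complex of the two partners, with 2.31 Å for C1-C4 (bond order 0.20), 2.33 Å for N2-C3 (0.19).

Where, then, does the transition state for C1-C4 and N2-C3 lie? The transition state is reached at 35% of the stretch of the path in which the bonds change.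

How high is it? The computed climb comes out as a 21.6 kcal/mol barrier in electronic energy above the complex of the two partners at B3LYP-D3(BJ)/def2-SVP in the gas phase. Beside it stands a 23.2 kcal/mol barrier in electronic energy above the complex of the two partners at ωB97M-V/def2-TZVP//B3LYP-D3(BJ)/def2-SVP in the gas phase.

And how far have C1-C4 and N2-C3 changed at that transition state? At the transition state the two forming bonds stand, on average, at 29% of their change in bond order; under 40% counts as early and over 60% as late, so it is early; the per cent of the stretch measures something else, the place on the way. The path has a single stage.

A sceptic still wants to see the new bonds themselves: how long are C1-C4 and N2-C3 further on, and what bond orders do they carry? The point at 98% of the stretch of the path in which the bonds change has an electronic energy at B3LYP-D3(BJ)/def2-SVP in the gas phase of 22.5 kcal/mol below the complex of the two partners, with 1.56 Å for C1-C4 (bond order 0.95), 1.56 Å for N2-C3 (0.97). The point at 98% of that stretch is not the path's end: its energy stands 11.0 kcal/mol above the minimum at the product end of the path. The calculation gives a reaction energy of -33.5 kcal/mol in electronic energy between the minima at the two ends of the path at B3LYP-D3(BJ)/def2-SVP in the gas phase.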